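On the left of `c1c(ccc(S(=O)(N(/N=C/c2c3n(nc2)cc[c:8]([Cl:2])n3)C)=O)c1)[N+](=O)[O-].C[S-:3]>>O=[N+](c1ccc(S(=O)(N(C)/N=C/c2cnn3c2n[c:8]([S:3]C)cc3)=O)cc1)[O-].[Cl-:2]`, C8 bears the chlorine Cl2 and sits in the six-membered ring of a fused bicycle, bonded to a ring nitrogen on one side and to a ring carbon carrying hydrogen on the other. That ring nitrogen is bonded in turn to a fusion carbon shared with the five-membered ring. The five-membered ring carries the long side chain: a carbon-nitrogen double bond, then a nitrogen bearing a methyl group, then a sulfonyl group on a benzene ring with a nitro group. No atom of that chain is bonded to C8. The methanethiolate carries its formal negative charge on S3.

As drawn, the step is an attack by an anion at an aromatic carbon that carries a halogen.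

Two bonds change: C8-S3 forms and C8-Cl2 breaks. In the products, S3 and its methyl group sit on C8, and the chlorine is a chloride anion. Open questions for the saddle point: how far is S3 from C8, and how much has C8-Cl2 changed? Which partner gives up electrons? How high is the barrier, and where does the step finish?

The reactant has C8-Cl2 at 1.74 Å at the start of the path. The saddle point shows lengths of 2.97 Å for C8-S3 and 1.74 Å for C8-Cl2 at the saddle point. The product has C8-S3 at 1.75 Å at the product end.

A note for the next numbers: charges and Wiberg bond orders were taken from GFN2-xTB. The saddle point carries a bond order of 0.10 for C8-S3 at the transition state and a bond order of 0.98 for C8-Cl2.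

And the electrons? The methanethiolate has given up charge at the saddle point, and the substrate has taken up charge at the transition state.

Now the energy: values are gas-phase electronic energy, measured from the two partners' complex, unless noted. Both geometries and energies rest on OrbMol v2 (a neural network potential).

How high is the saddle point? This step has a barrier that comes to 6.7 kcal/mol. The path was traced from a single initial conformer.

And the two sides of the step? The calculation puts a reaction energy of -26.9 kcal/mol between the two end minima, with the products still together as one complex. The potential imitates ωB97M-V in def2-TZVPD. A correction fitted to DFT on related steps lowered the energy of the saddle point by three tenths of a kcal/mol.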